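`C[CH2:1][C:6](=O)[CH:7]=[N+:4]=[N-:5]`

Look at the reactant and start at C6: a carbonyl carbon, with an ethyl group attached through its methylene carbon, C1. Next to C6 stands C7, which carries one hydrogen and the diazo group, N4 and N5. You can read the step as drawn: `C[CH2:1][C:6](=O)[CH:7]=[N+:4]=[N-:5]>>C[CH2:1][CH:7]=[C:6]=O.[N:4]#[N:5]`. The step drawn here, read from left to right, is a Wolff rearrangement. What stands on each side? On the left you have one molecule, the diazo ketone `C[CH2:1][C:6](=O)[CH:7]=[N+:4]=[N-:5]`. On the right you have two, the ketene `C[CH2:1][CH:7]=[C:6]=O` and the nitrogen molecule `[N:4]#[N:5]`. Which bond is new? C1-C7 forms, which places the ethyl group on C7. Which bonds are gone? C1-C6 breaks, and C7-N4 breaks, which separates N4 and N5 from the carbon skeleton. C6-C7 rises to a double bond, and N4-N5 rises to a triple bond. And the formal charges? The reactant has a positive one on N4 and a negative one on N5; neither product has any. A reaction energy here is the product side's energy less the reactant side's, taken between the separate, relaxed molecules of the two sides; the class is one in which one molecule becomes two; the level is B3LYP-D3(BJ)/def2-SVP in the gas phase, for geometries and harmonic frequencies too. The electronic reaction energy of this step, -21.1 kcal/mol, becomes -23.8 kcal/mol with zero-point energy: the correction amounts to -2.7 kcal/mol. The correction is a change in zero-point energy, the energy that every vibration keeps even at absolute zero: one molecule ends as two, so some vibrations have turned into free motion, and the product side holds less zero-point energy. Across all classes, over 8,144 computed steps in which one molecule becomes two (none larger than 24 non-hydrogen atoms), the median of the corrections is -3.8 kcal/mol and four in five fall between -5.0 kcal/mol and -2.4 kcal/mol; so a step of no known class is estimated by its electronic reaction energy less 3.8 kcal/mol, with 1.4 kcal/mol as the margin. Within the class, over 110 counted steps, the correction has its median at -2.9 kcal/mol; -3.0 kcal/mol to -2.7 kcal/mol holds four of five; the step told here stands at the upper end of that range. On a further step of the class the estimate of the reaction energy with zero-point energy is its electronic reaction energy less 2.9 kcal/mol, give or take 0.2 kcal/mol, that range's farthest reach from its median; the margins told here describe the correction's spread, not the reaction energy's accuracy. The coarser rule, worked on this step, gives -24.9 kcal/mol where the calculation has -23.8 kcal/mol: 1.1 kcal/mol apart, inside the coarser rule's margin of 1.4 kcal/mol. The class's rule, worked likewise: -21.1 kcal/mol less 2.9 kcal/mol gives -24.0 kcal/mol, 0.2 kcal/mol from the computed -23.8 kcal/mol, inside the class's margin of 0.2 kcal/mol; the nearer estimate is the class's. With the geometries unchanged, a better level, ωB97M-V/def2-TZVP, gives this step an electronic reaction energy of -32.2 kcal/mol.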